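What happens to the atoms and bonds in the step `Fc1ccc([C:2](=[O:5])/[CH:6]=[C:8](/C(F)(F)F)[O:1][SiH3:9])cc1>>Fc1ccc(/[C:2]([O:5][SiH3:9])=[CH:6]/[C:8](C(F)(F)F)=[O:1])cc1`, and how high is its barrier? On the left, C8 carries the trifluoromethyl group and the oxygen O1, and O1 carries the silyl group, whose silicon Si9 bears three hydrogens. Next to C8 stands C6, a carbon with one hydrogen, double-bonded to C8 and single-bonded to C2. C2 carries a para-fluorophenyl ring and the carbonyl oxygen O5. As drawn, from left to right, this step is a 1,5-shift of a silyl group between the two oxygens of a silyl enol ether of a 1,3-dicarbonyl compound.

The five atoms O1, C8, C6, C2 and O5 make an open chain, with Si9 on the oxygen at one end and a carbonyl oxygen bearing no silicon at the other. The two ends differ as drawn: the carbon next to one oxygen bears the trifluoromethyl group, and the carbon next to the other bears the aryl ring. The O1-Si9 bond breaks and the new O5-Si9 bond forms. Along the chain, O5-C2 drops to a single bond, C2-C6 rises to a double bond, C6-C8 drops to a single bond and C8-O1 rises to a double bond. Every atom of the chain keeps its neighbours along it, and the trifluoromethyl group, the aryl ring and the hydrogen on C6 stay where they stand. New in the product are a ketone carbonyl at the trifluoromethyl end and a silyl enol ether oxygen at the aryl end.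

Electronic energies in the gas phase, barriers from the reactant at its lowest located minimum; both levels on geometries from B3LYP-D3(BJ)/def2-SVP. 6.8 kcal/mol at M06-2X/def2-TZVP, 5.7 kcal/mol at ωB97M-V/def2-TZVP: this step's barrier moves by -1.1 kcal/mol between the two. Eight of ten of the 96 steps of its class computed alike show a move between -1.8 kcal/mol and -0.6 kcal/mol, with a median of -1.3 kcal/mol: this step lies inside that span. What to allow for on a next step of this class computed alike: 0.7 kcal/mol around the barrier at M06-2X/def2-TZVP with the class's median added, as in eight of ten or more of these steps. This step's own sum, 5.5 kcal/mol, misses its barrier at ωB97M-V/def2-TZVP by 0.2 kcal/mol: within the allowance; without the median added the miss is 1.1 kcal/mol; this step is itself among the 96 steps counted.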